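Let us put the first structure on the board and look at it as drawn. We have `NC(=O)C=C=O`, and with the labels we need it is `N[C:7](=[O:3])[CH:1]=[C:9]=[O:5]`. Reading from the left, an amino group sits on the carbonyl carbon C7, whose double-bonded oxygen is O3. C7 is bonded to C1, a carbon that carries one hydrogen. C1 is double-bonded to C9, which in turn is double-bonded to O5. That is a ketene unit, C1, C9 and O5 in a row, attached to a primary amide. Beside it stands dihydrogen, `[H][H]`; the drawing `[H][H]` shows no labels, but we call its two atoms Ha and Hb. There is no ring anywhere in this drawing.

One atom, one label, from the first structure to the last: that is our bookkeeping. Among like atoms of a molecule the calculations do not say which one carries a label on. From the first structure to the last, by the labels: C7-Hb, O5-Ha and O3-C9 are there at the end and were not at the start; Ha-Hb was there at the start and is not at the end; C7-C1 breaks and forms again on the way.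

What do we want to know? Which of these changes belongs to which step? What molecules stand on the board after each step? How far has each bond come at each saddle point, and how high does each saddle point lie?

We take the first step. In step 1 C7-Hb and O5-Ha form and Ha-Hb and C7-C1 break. Let us read that off the drawings. The product side is two molecules, `NC=O` and `[CH:1]#[C:9][OH:5]`. In `N[CH:7]=[O:3]` C7 keeps its amino group and O3 and now carries Hb where C1 was: this is formamide. In `[OH:5][C:9]#[CH:1]` C1, C9 and O5 stay in a row, and O5 carries Ha. C9-O5 drops to a single bond, and C9-C1 is drawn as a double bond in the reactant and as a triple bond in the product. What we have made is a hydroxy-substituted alkyne next to formamide.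

The reacting atoms at the saddle point form a ring of six atoms: C7, Hb, Ha, O5, C9 and C1. We want numbers on that ring, and we say what they mean. Throughout, charges are IAO charges and bond orders are Wiberg bond orders in the IAO basis, at B3LYP-D3(BJ)/def2-SVP on the data set's geometries. How far apart are the four pairs of atoms in that picture? The optimised saddle point has 1.47 Å for C7-Hb and 1.38 Å for O5-Ha and 0.92 Å for Ha-Hb and 2.22 Å for C7-C1 at the saddle point of step 1. And the bond orders? For the two forming bonds the calculation finds C7-Hb with a bond order of 0.39 and O5-Ha with a bond order of 0.31. The two breaking bonds show Ha-Hb with a bond order of 0.49 and C7-C1 with a bond order of 0.29. In the ketene unit we find C9-O5 with a bond order of 1.53 and C9-C1 with a bond order of 2.26.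

Now the height. A barrier counts from the side before its step, each molecule optimised on its own; all energies are electronic energies, without zero-point or thermal corrections, at B3LYP-D3/TZVP in the gas phase. A trained classifier tied each saddle point to its reaction in the RGD1 data set, which reports no path followed from any of them at a DFT level; the energies, at B3LYP-D3/TZVP, are the set's own; bond orders and charges are ours, at B3LYP-D3(BJ)/def2-SVP on its geometries. For this step the computed result is a barrier of 78.5 kcal/mol for step 1. The way back has a reverse barrier of 49.2 kcal/mol for step 1. Between its two sides we have a reaction energy of 29.3 kcal/mol for step 1.

Now the second step, which takes formamide and the alkyne as its reactants, `N[CH:7]=[O:3]` and `[CH:1]#[C:9][OH:5]`. In step 2 C7-C1 and O3-C9 form. By the labels, C7 and O3 are the carbonyl carbon and oxygen of formamide, and C1 and C9 are the two carbons of the triple bond. The product is one molecule, `N[C@@H]1C=C(O)O1`, labelled `N[C@H:7]1[O:3][C:9]([OH:5])=[CH:1]1`. A four-membered ring has closed: C7, O3, C9 and C1. Let us walk around it. C7 carries the amino group and Hb and is a stereocentre as drawn. C9 carries the hydroxy group, O5 with Ha, and C1 keeps its hydrogen. C7-O3 drops to a single bond, and C9-C1 is drawn as a triple bond in the reactant and as a double bond in the product.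

At the saddle point the reacting atoms form a ring of four atoms. Which of the two new bonds has come further there? The optimised geometry shows 2.50 Å for C7-C1 and 1.56 Å for O3-C9 at the saddle point of step 2. In bond orders we get C7-C1 with a bond order of 0.19 and O3-C9 with a bond order of 0.67. The remaining two edges of that ring have C7-O3 with a bond order of 1.31 and C9-C1 with a bond order of 2.03. Ring closure comes with a barrier of 41.4 kcal/mol for step 2. The way back, opening the ring, has a reverse barrier of 54.7 kcal/mol for step 2. Between its two sides this step has a reaction energy of -13.3 kcal/mol for step 2.

What does the energy profile look like when the two steps are laid end to end? We have joined these steps, which the data set holds as separate entries: one entry's product side is the next entry's reactant side, and its energies in the two entries agree within 0.05 kcal/mol. The numbers do not say that a molecule would take this road. In the middle of this road we have the products of step 1 lying 29.3 kcal/mol above the starting molecules. As to the last structure, this chain ends 16.0 kcal/mol above the starting molecules. On the two barriers: judged by electronic energy, step 1 is the slowest step of this chain: its barrier, 78.5 kcal/mol, is the largest, and it is also the largest rise to any later saddle point. On the top: the highest point of this chain is the saddle point of step 1, 78.5 kcal/mol above the starting molecules. And for the second saddle point, step 2's barrier, 41.4 kcal/mol, is counted from the products of step 1, which lie 29.3 kcal/mol above the starting molecules: so the saddle point of step 2 lies 70.7 kcal/mol above the starting molecules.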